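`Cl[C:9]1=[CH:4]C[CH:3]=[CH:1]1.N#C/[CH:7]=[CH:5]/Cl`

Two carbon-carbon bonds have to be made in this step, C4-C7 and C3-C5, and none has to be broken outright. The diene `Cl[C:9]1=[CH:4]C[CH:3]=[CH:1]1` is a five-membered carbocycle that carries a chlorine atom on C9. Its conjugated chain runs from C4 through C9 and C1 to C3, and one methylene carbon links C4 and C3. The alkene `N#C/[CH:7]=[CH:5]/Cl` bears the cyano group on C7 and a chlorine atom on C5, on opposite sides of the double bond. As C4 is joined to C7 and C3 to C5, C4-C9 drops to a single bond, C1-C3 drops to a single bond, and C7-C5 drops to a single bond, while C9-C1 rises to a double bond. The product `N#C[C@@H:7]1[C@@H:4]2C[C@@H:3]([CH:1]=[C:9]2Cl)[C@H:5]1Cl` is thus bicyclic, with the methylene carbon as a bridge of one atom between C4 and C3.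

At the saddle point the reacting atoms C4, C9, C1, C3, C5 and C7 form a ring of six atoms, and the approach treated here is the exo one. The saddle point and the minima on both sides were optimised at B3LYP-D3(BJ)/def2-SVP in the gas phase; each other level enters as a single point on these geometries. What is open is a matter of numbers. How high is the barrier at the level of the geometries, and what does each of the other three levels assign to it? What does the reaction energy come to at each of them? By how much does each barrier differ from that of the geometries' own level?

One convention comes before any value: energies are given in electronic energy at B3LYP-D3(BJ)/def2-SVP in the gas phase, unless something else is named, and a barrier is counted from the separated molecules. For the approach of the two molecules to the saddle point, the barrier in electronic energy above the separated molecules in the gas phase, always with the saddle point and the minima on both sides as optimised at B3LYP-D3(BJ)/def2-SVP, comes to 10.3 kcal/mol at B3LYP-D3(BJ)/def2-SVP, 9.8 kcal/mol at B3LYP-D3(BJ)/6-31G(d), 15.8 kcal/mol at M06-2X/def2-TZVP and 14.7 kcal/mol at ωB97X-D/def2-SVP.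

The reaction energies are a separate matter. The geometries' own level yields a -29.4 kcal/mol reaction energy in electronic energy between the separate, relaxed molecules of the two sides at B3LYP-D3(BJ)/def2-SVP in the gas phase. With the other basis set the calculation has a -30.4 kcal/mol reaction energy in electronic energy between the separate, relaxed molecules of the two sides at B3LYP-D3(BJ)/6-31G(d)//B3LYP-D3(BJ)/def2-SVP in the gas phase. The third level in the series returns a -29.2 kcal/mol reaction energy in electronic energy between the separate, relaxed molecules of the two sides at M06-2X/def2-TZVP//B3LYP-D3(BJ)/def2-SVP in the gas phase. The fourth assigns the step a -35.7 kcal/mol reaction energy in electronic energy between the separate, relaxed molecules of the two sides at ωB97X-D/def2-SVP//B3LYP-D3(BJ)/def2-SVP in the gas phase.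

There remain the shifts of the barrier against the level of the geometries, in the same order of levels. As to the change of basis set, going from B3LYP-D3(BJ)/def2-SVP to B3LYP-D3(BJ)/6-31G(d)//B3LYP-D3(BJ)/def2-SVP, in electronic energy in the gas phase, moves the barrier, counted from the separated molecules, by 0.5 kcal/mol, which counts as about the same. Going from B3LYP-D3(BJ)/def2-SVP to M06-2X/def2-TZVP//B3LYP-D3(BJ)/def2-SVP, in electronic energy in the gas phase, raises the barrier, counted from the separated molecules, by 5.5 kcal/mol. Going from B3LYP-D3(BJ)/def2-SVP to ωB97X-D/def2-SVP//B3LYP-D3(BJ)/def2-SVP, in electronic energy in the gas phase, raises the barrier, counted from the separated molecules, by 4.5 kcal/mol.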